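The bonds that have to be made and broken carry their atom labels in the reaction as drawn, `C[C:6][Cl:3].Cc1ccc([SiH:7](C)C)cc1>>Cc1ccc([Si:7](C)(C)[C@@H:6](C)[Cl:3])cc1`. As drawn, from left to right, this step is an insertion of a singlet carbene into the Si-H bond of a hydrosilane. Two bonds form, C6-Si7 and C6-H7, and one breaks, Si7-H7. Both new bonds end at C6, and H7 is the atom common to the new C6-H7 and the lost Si7-H7. On the left stand two molecules. In the carbene, C6 has two neighbours, a methyl group and Cl3, and carries no hydrogen. In the hydrosilane, Si7 is bonded to H7, to two methyl groups and to a six-membered benzene ring, and that ring bears a further methyl group para to Si7. On the right stands one molecule, which holds every atom of the two reactants. H7 passes from Si7 to C6, and C6 takes its place on Si7. The product thus has a chloroethyl group on Si7, made up of C6, its methyl group, Cl3 and H7. C6 now has four different neighbours: Si7, the former H7, Cl3 and the methyl group. It is a stereocentre, and the product is drawn with one definite configuration there. Both levels are run on one set of geometries, from B3LYP-D3(BJ)/def2-SVP; reaction energies are differences between the separate, relaxed molecules of the two sides; all energies are electronic energies in the gas phase. The reaction energy of this step is -95.6 kcal/mol at B3LYP-D3(BJ)/def2-SVP, -92.3 kcal/mol at ωB97M-V/def2-TZVP; that is a shift of +3.3 kcal/mol. Among the 39 steps counted for this class, the shift has its median at +2.9 kcal/mol; +1.6 kcal/mol to +3.8 kcal/mol holds eight of ten; among those counted, this step lies inside that span. For a further step in this class, add 2.9 kcal/mol to its reaction energy at B3LYP-D3(BJ)/def2-SVP to estimate the one at ωB97M-V/def2-TZVP, with a margin of 1.3 kcal/mol, as far as that span reaches from the median; such a margin covers the move from one level to the other and says nothing of the error left at the second. For this step the rule yields -95.6 kcal/mol plus 2.9 kcal/mol, that is -92.7 kcal/mol; at ωB97M-V/def2-TZVP the calculation gives -92.3 kcal/mol; the difference, 0.4 kcal/mol, is inside the margin.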